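`C[C:4](C)=[S+:2][O-:5].c1ccc(C[C:8]#[CH:1])nc1`

I read a scheme like this one atom at a time. C4 carries two methyl groups and is double-bonded to S2, which bears the formal plus charge. S2 also holds O5, which bears the formal minus charge. The other partner is a terminal alkyne: C1 carries only a hydrogen, and C8 carries a methylene group that links it to a pyridine ring, at the carbon next to the ring nitrogen.

As drawn, the step is `C[C:4](C)=[S+:2][O-:5].c1ccc(C[C:8]#[CH:1])nc1>>C[C:4]1(C)[S:2][O:5][CH:1]=[C:8]1Cc1ccccn1`. As drawn, from left to right, this step is a 1,3-dipolar cycloaddition of a sulfine (a thiocarbonyl oxide) to an alkyne.

S2 sits between C4 and O5, so those three atoms make the chain that adds across the alkyne. Two bonds form, C4-C8 and O5-C1: C4 joins the carbon with the methylene group, and O5 joins the carbon with the hydrogen. C4-S2 drops to a single bond, and C8-C1 drops to a double bond. The drawn product holds a five-membered ring of one sulfur, one oxygen and three carbons. Read from the drawing, that ring runs C4, S2, O5, C1, C8 and back to C4. The formal charges on S2 and O5 are gone in the product as drawn. The pyridine ring stays outside the new ring, hanging from the methylene group, and the ring nitrogen has no drawn bond that changes.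

What a chemist wants from the calculation is where the top of the climb lies and how high it is. Here energies are given in electronic energy at B3LYP-D3(BJ)/def2-SVP in the gas phase, unless something else is named, and a barrier is counted from the complex of the two partners. Also, the charges are IAO charges and the bond orders are of Wiberg's kind, in the IAO basis.

Where on the path does the transition state lie? The transition state comes at 39% of the stretch of the path in which the bonds change. The bonds to look at there are C4-C8 and O5-C1. 39% into the stretch of the path in which the bonds change, the electronic energy at B3LYP-D3(BJ)/def2-SVP in the gas phase stands at 23.5 kcal/mol above the complex of the two partners; C4-C8 is 2.30 Å long (bond order 0.32), O5-C1 is 2.05 Å long (0.35).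

How high is the climb? The calculation arrives at a barrier of 23.5 kcal/mol in electronic energy above the complex of the two partners at B3LYP-D3(BJ)/def2-SVP in the gas phase. Beside it stands a barrier of 31.1 kcal/mol in electronic energy above the complex of the two partners at ωB97M-V/def2-TZVP//B3LYP-D3(BJ)/def2-SVP in the gas phase.

How far have the forming bonds come at that top? The two forming bonds have made 32% of their change in bond order at the transition state, on average: by that measure (under 40% early, over 60% late) it is early; where it lies on the way, in per cent of the stretch, is another measure. Along the path the bonds change in one stage.

Past the top, C4-C8 and O5-C1 are the bonds to look at again. 74% into the stretch of the path in which the bonds change, the electronic energy at B3LYP-D3(BJ)/def2-SVP in the gas phase stands at 3.8 kcal/mol below the complex of the two partners; C4-C8 is 1.92 Å long (bond order 0.78), O5-C1 is 1.65 Å long (0.85). At 74% of that stretch the path is not yet at its end: the energy there lies 45.6 kcal/mol above the minimum at the product end of the path. The step overall has a reaction energy of -49.4 kcal/mol in electronic energy between the minima at the two ends of the path at B3LYP-D3(BJ)/def2-SVP in the gas phase. The def2-SVP basis is too small for the bonds of oxidised sulfur. On the same geometries the more reliable ωB97M-V/def2-TZVP gives this step a reaction energy of -40.3 kcal/mol.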